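`C[C:7]#[CH:4].C1COC([S:3][OH:2])O1`

I start with what is drawn. One partner is a terminal alkyne: C4 carries one hydrogen and C7 carries a methyl group. The other partner holds a five-membered ring with two oxygens in it. The ring carbon between those two oxygens carries S3. S3 is bonded to O2, and O2 carries H2.

Now I write the whole change down: `C[C:7]#[CH:4].C1COC([S:3][OH:2])O1>>C[C:7](=[CH2:4])[S@:3](C1OCCO1)=[O:2]`. As drawn, from left to right, this step is a syn addition of a sulfenic acid to an alkyne over five centres, giving the vinyl sulfoxide.

I count the bonds as drawn. Two form: C4-H2 and C7-S3. One breaks: O2-H2. On the right, the C4-C7 triple bond has become a double bond, C7 holds the methyl group and S3, and C4 is a methylene end. S3 is bonded to C7, to the ring carbon and to O2, and it carries a double bond to O2. The ring itself is drawn alike on both sides.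

So H2 lands on the terminal carbon and sulfur lands on the carbon with the methyl group. That settles the bonds. Two things stay open. How high is the barrier to this change? And how far does that number depend on the level of theory?

I fix the structures next. The saddle point and the minima on both sides were optimised at B3LYP-D3(BJ)/def2-SVP, and every other level here is a single point on those geometries. The setting, unless another is named: electronic energy, B3LYP-D3(BJ)/def2-SVP, the gas phase, with a barrier measured from the separated molecules.

I begin at the geometry's own level. The calculation gives an 8.4 kcal/mol barrier at B3LYP-D3(BJ)/def2-SVP in the gas phase, in electronic energy, above the separated molecules. For the whole step I write down a reaction energy of -26.5 kcal/mol at B3LYP-D3(BJ)/def2-SVP in the gas phase, in electronic energy, between the separate, relaxed molecules of the two sides.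

Now the other levels, one at a time. I take the two that share a basis set in a row, and B3LYP/6-31G(d) comes up next. What does it give? The saddle point stands at a 13.9 kcal/mol barrier at B3LYP/6-31G(d)//B3LYP-D3(BJ)/def2-SVP in the gas phase, in electronic energy, above the separated molecules. The step as a whole comes out with a reaction energy of -23.5 kcal/mol at B3LYP/6-31G(d)//B3LYP-D3(BJ)/def2-SVP in the gas phase, in electronic energy, between the separate, relaxed molecules of the two sides. Against the geometry's own level, from B3LYP-D3(BJ)/def2-SVP to B3LYP/6-31G(d)//B3LYP-D3(BJ)/def2-SVP the barrier, counted from the separated molecules, rises by 5.5 kcal/mol; both barriers are in electronic energy in the gas phase.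

I move on to B3LYP-D3(BJ)/6-31G(d). Here I find a 7.9 kcal/mol barrier at B3LYP-D3(BJ)/6-31G(d)//B3LYP-D3(BJ)/def2-SVP in the gas phase, in electronic energy, above the separated molecules. Beside it I note a reaction energy of -31.0 kcal/mol at B3LYP-D3(BJ)/6-31G(d)//B3LYP-D3(BJ)/def2-SVP in the gas phase, in electronic energy, between the separate, relaxed molecules of the two sides. I set this against my starting value: from B3LYP-D3(BJ)/def2-SVP to B3LYP-D3(BJ)/6-31G(d)//B3LYP-D3(BJ)/def2-SVP the barrier, counted from the separated molecules, moves by 0.5 kcal/mol: the two values count as about the same; both barriers are in electronic energy in the gas phase.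

One basis set remains, in B3LYP-D3(BJ)/def2-TZVP. What does the saddle point cost there? The calculation has a 10.4 kcal/mol barrier at B3LYP-D3(BJ)/def2-TZVP//B3LYP-D3(BJ)/def2-SVP in the gas phase, in electronic energy, above the separated molecules. The full step stands at a reaction energy of -30.5 kcal/mol at B3LYP-D3(BJ)/def2-TZVP//B3LYP-D3(BJ)/def2-SVP in the gas phase, in electronic energy, between the separate, relaxed molecules of the two sides. I close with the comparison to my starting level: from B3LYP-D3(BJ)/def2-SVP to B3LYP-D3(BJ)/def2-TZVP//B3LYP-D3(BJ)/def2-SVP the barrier, counted from the separated molecules, rises by 2.0 kcal/mol; both barriers are in electronic energy in the gas phase.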